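`c1ccc([N-:2][N+:1]#[CH:7])cc1.C[CH:8]=[O:4]`

The bonds to be made are C7-O4 and N2-C8, and the drawn bonds whose order has to change are C7-N1 and O4-C8, in the reaction `c1ccc([N-:2][N+:1]#[CH:7])cc1.C[CH:8]=[O:4]>>C[C@@H:8]1[N:2](c2ccccc2)[N:1]=[CH:7][O:4]1`. As drawn, from left to right, this step is a 1,3-dipolar cycloaddition of a nitrile imine to a carbonyl group.

What does each molecule bring to the reacting atoms? The nitrile imine `c1ccc([N-:2][N+:1]#[CH:7])cc1` carries a phenyl ring on N2. N2 bears the formal negative charge and is joined by a single bond to N1, which bears the formal positive charge. N1 is triply bonded to C7, and C7 carries one hydrogen. Acetaldehyde, `C[CH:8]=[O:4]`, has a double bond between C8 and O4, and C8 carries a methyl group and one hydrogen.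

Which end meets which? The two ends of the nitrile imine are C7 and N2, and the two ends of the carbonyl group are O4 and C8. C7 takes O4: C7-O4 forms. N2 takes C8: N2-C8 forms. Two bonds form in this step, and no bond breaks.

What happens to the multiple bonds? C7-N1 drops to a double bond. O4-C8 drops to a single bond.

What is new in the product, `C[C@H:8]1[O:4][CH:7]=[N:1][N:2]1c1ccccc1`? It has a ring of five atoms, closed by the two new bonds, and neither N1 nor N2 bears a formal charge. N2 now bears the phenyl ring and C8 as its two partners beside N1. C8 is a stereocentre, with its methyl group, its hydrogen, O4 and N2, drawn as one configuration.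

Barriers from the separated molecules, in electronic energy, in the gas phase, on geometries optimised at B3LYP-D3(BJ)/def2-SVP. -6.1 kcal/mol: by so much this step's barrier moves from B3LYP/def2-SVP, 9.8 kcal/mol, to B3LYP-D3(BJ)/def2-SVP, 3.7 kcal/mol. Its class, 44 steps computed alike, has a median of -6.7 kcal/mol for that change, with eight of ten from -8.0 kcal/mol to -4.9 kcal/mol: this step lies inside that span. For a next step of this class computed alike: add the class's median to the barrier at B3LYP/def2-SVP and allow for 1.8 kcal/mol: in eight of ten or more of these steps the sum lay that near the barrier at B3LYP-D3(BJ)/def2-SVP. For this step the sum is 3.1 kcal/mol and the barrier at B3LYP-D3(BJ)/def2-SVP 3.7 kcal/mol: 0.6 kcal/mol apart, within the allowance; with nothing added the two barriers lie 6.1 kcal/mol apart; this step is itself among the 44 steps counted.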